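The forecaster saw the structures and the bonds that change, and it saw no number of the calculation. I start from the same place. Partner A is `[CH3:5][N:9](N)[NH2:3]`, which bears N3, H3, C5 and N9, and partner B is `CC[C:1]#[N:2]`, which bears C1 and N2. N9 stands in the middle of a chain of three nitrogens and carries the methyl carbon C5. N3 is bonded to N9 and carries H3. C1 carries an ethyl group and is triple-bonded to N2.

I list the changes. C1-C5 forms and N2-H3 forms. C5-N9 breaks and N3-H3 breaks. N9-N3 gains double-bond character. C1-N2 is a triple bond in partner B and a double bond in the product. The reacting atoms form a ring of six atoms at the transition state.

Now the forecast. The forecaster reasoned that the methyl transfer would carry the cost of the step. It argued that a methyl could not bridge two centres the way a hydrogen could. The forecaster pictured C5 sandwiched between N9 and C1 with both partial bonds long. It expected the hydrogen transfer to be comparatively easy, but it thought that this transfer would not rescue the carbon transfer. The forecaster judged that the barrier would lie in the range of thermal methyl migrations between a heteroatom and carbon. It expected C5-N9 to be well stretched at the transition state. It expected N2-H3 to be still forming there. The forecaster concluded that both transfers would be about equally far along and that the transition state would be central.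

Now I turn to the calculation. The saddle point carries a single imaginary frequency of 436i cm-1. I need energies next. Energies are given in electronic energy at M06-2X/def2-TZVP//B3LYP-D3(BJ)/def2-SVP in the gas phase, unless something else is named, and a barrier is counted from the separated molecules. For the whole step I take a reaction energy in electronic energy between the separate, relaxed molecules of the two sides at M06-2X/def2-TZVP//B3LYP-D3(BJ)/def2-SVP in the gas phase that comes to -6.0 kcal/mol. Then the climb. The first barrier I read is a 58.8 kcal/mol barrier in electronic energy above the separated molecules at B3LYP-D3(BJ)/def2-SVP in the gas phase. The second is a 73.5 kcal/mol barrier in electronic energy above the separated molecules at M06-2X/def2-TZVP//B3LYP-D3(BJ)/def2-SVP in the gas phase. The blind forecast of 55.0 kcal/mol for the barrier in electronic energy above the separated molecules at M06-2X/def2-TZVP//B3LYP-D3(BJ)/def2-SVP in the gas phase lies 18.5 kcal/mol under the calculated value.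

What does the barrier consist of? The 70.5 kcal/mol of electronic energy to distort partner A, the 11.1 kcal/mol of electronic energy to distort partner B and the electronic interaction energy of -22.8 kcal/mol between them add up to the barrier of 58.8 kcal/mol in electronic energy above the separated molecules at B3LYP-D3(BJ)/def2-SVP in the gas phase. I also compare the frontier orbitals. The gap from the HOMO of partner A to the LUMO of partner B at B3LYP-D3(BJ)/def2-SVP, 6.7 eV, is smaller than the gap from the HOMO of partner B to the LUMO of partner A at B3LYP-D3(BJ)/def2-SVP, 10.0 eV.

Now the geometry. I take the bond that breaks at C5. The path opens with a C5-N9 distance of 1.46 Å at the reactant end of the path and reaches a C5-N9 distance of 2.31 Å at the transition state. The forecast of 2.05 Å for C5-N9 is 0.26 Å shorter than the calculated value.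

Next I go to the hydrogen on its way to N2. The product end of the path has an N2-H3 distance of 1.03 Å at the product end of the path, and the saddle point has an N2-H3 distance of 1.66 Å at the transition state. The forecast of 1.35 Å for N2-H3 is 0.31 Å shorter than the calculated value. For the other two bonds, the transition state has a C1-C5 distance of 2.30 Å and an N3-H3 distance of 1.07 Å.

Lengths alone leave me short of a measure of progress. By bond order is meant the Wiberg bond order in the IAO basis, by charge the IAO charge, at B3LYP-D3(BJ)/def2-SVP. C5 is the atom in transit. The path opens with -0.29 e on C5 at the reactant end of the path, and the saddle point has -0.56 e on C5 at the transition state. The two bonds that change order come next. The saddle point has N9-N3 with a bond order of 1.32 and C1-N2 with a bond order of 2.54.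

How far has each of the four bonds come? C5-N9 stands at 64% of its change in bond order. C1-C5 stands at 32% of its change in bond order. N3-H3 stands at 20% of its change in bond order, and N2-H3 stands at 19% of its change in bond order. The methyl transfer is thus further along than the hydrogen transfer, whereas the forecast had the two about equally far along. On average the four forming and breaking bonds stand at 34% of their change in bond order. Along the path the bonds change in one stage.

One question remains, the place of the saddle point along the path. The blind forecast that the transition state would be central does not hold: the saddle point is early.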